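`C[CH2:3][CH2:4][NH:5][CH:8](O)O`

On seeing the structures, the forecaster thought of a fragmentation in which an ethyl group would leave C4 and collect H8 from C8. The reaction as drawn is `C[CH2:3][CH2:4][NH:5][CH:8](O)O>>O[C-:8](O)[NH+:5]=[CH2:4].C[CH3:3]`. In the reactant `C[CH2:3][CH2:4][NH:5][CH:8](O)O`, C3 is bonded to C4, C4 to N5, N5 to C8, and C8 carries H8 and two hydroxyl groups. On the product side stand two molecules, `[CH2:4]=[NH+:5][C-:8](O)O` and `C[CH3:3]`. Between these pictures C4-C3 breaks, C8-H8 breaks and C3-H8 forms. In the first product N5 is drawn with a formal positive charge and a double bond to C4, and C8 is drawn with a formal negative charge.

For the barrier, the forecaster reasoned that a saturated carbon-carbon bond would have to break while a hydrogen is handed over within a small ring at a bent angle. It reasoned that no pi system would assist in the reactant. The forecaster judged that fragmentations releasing an alkane should be costly, and it expected this one to sit in the lower part of the range it had in mind.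

For the look of the transition state, the forecaster argued that the saddle point should resemble the products, because it expected them to lie high above the reactant. The forecaster pictured the ethyl fragment as nearly detached from C4. It thought that the hydrogen transfer would define the saddle point, and that H8 would be shared between the two carbons while lying nearer to C3. The bond from C8 to H8 was expected to be clearly stretched, and the new bond from C3 to H8 was expected to be longer than an ordinary carbon-hydrogen bond. With the heavy-atom bond pictured as well broken, the forecaster concluded that the transition state would be late.

The RGD1 data set gives the saddle point and the energies: electronic energies at B3LYP-D3/TZVP in the gas phase, each side as the set optimised it, each molecule on its own. Ours, on the set's geometries, are the bond orders (Wiberg, IAO basis) and the IAO charges, at B3LYP-D3(BJ)/def2-SVP. The set assigned the saddle point to this reaction with a trained classifier, and it reports no path followed from it at a DFT level.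

At the saddle point the reacting atoms C3, C4, N5, C8 and H8 form a ring of five atoms. The hydrogen is the natural place to begin. The optimised structure has C3-H8 at 1.48 Å at the transition state. On this forming bond, the forecast of 1.40 Å for C3-H8 is 0.08 Å shorter than the calculated value and counts as a hit. The partner bond of the same hydrogen comes next: the geometry shows C8-H8 at 1.30 Å. The forecast of 1.45 Å for C8-H8 is 0.15 Å longer than the calculated value and counts as a hit. Setting the two distances side by side, C8-H8 at the transition state, 1.30 Å, is shorter than C3-H8, 1.48 Å. The forecaster's guess that H8 would lie nearer to C3 therefore does not hold. The carbon-carbon separation completes the geometry, with C4-C3 at 2.74 Å at the transition state.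

Bond orders describe the same picture in another currency. The analysis assigns a bond order of 0.41 for C3-H8 and a bond order of 0.53 for C8-H8, and for the heavy-atom bond a bond order of 0.35 for C4-C3. The bond between C8 and N5, drawn single on both sides, carries a bond order of 1.04 for C8-N5. Expressed as shares of each bond's change between reactant and products, C3-H8 has made 43% of its change in bond order, and C8-H8 has made 41% of its change in bond order. For the carbon-carbon bond, C4-C3 has made 65% of its change in bond order. As a direct comparison of the two breaking bonds, at the transition state, C8-H8 is less advanced than C4-C3. The spread among the three is summarised by a synchronicity of 0.85 at the transition state. On average the three forming and breaking bonds stand at 50% of their change in bond order at the transition state. As to where the saddle point lies between the two sides, the blind forecast that the transition state would be late does not hold: the saddle point is central.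

The energies remain. The products are reached with a reaction energy that comes to 56.0 kcal/mol. For the back reaction the data set implies a reverse barrier of 27.4 kcal/mol above the separate products. In the forward direction the calculation finds an 83.4 kcal/mol barrier above the reactant. Against that figure, the blind forecast of 90.0 kcal/mol for the barrier lies 6.6 kcal/mol over the calculated value.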